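`[BH3-:7][NH3+:9].Cc1ccc(/[CH:4]=[N:1]/C)cc1`

The bonds H9-N1 and H7-C4 have to be made and the bonds H9-N9 and B7-H7 have to be broken in the reaction `[BH3-:7][NH3+:9].Cc1ccc(/[CH:4]=[N:1]/C)cc1>>[BH2:7][NH2:9].Cc1ccc([CH2:4][NH:1]C)cc1`. As drawn, from left to right, this step is a transfer of two hydrogens from an amine borane to an imine. The amine borane `[BH3-:7][NH3+:9]` has two heavy atoms, B7 and N9, joined directly to each other. As drawn, B7 carries a formal negative charge and three hydrogens, among them the named H7. N9 carries a formal positive charge and three hydrogens, among them the named H9. The two hydrogens that are transferred therefore start on neighbouring atoms, one on boron and one on nitrogen. The imine `C/[N:1]=[CH:4]/c1ccc(C)cc1` has its double bond between C4 and N1. N1 bears a methyl group and no hydrogen. C4 bears one hydrogen and a benzene ring, and this ring carries a further methyl group at the position opposite C4. None of the six ring carbons is a reacting atom. On the nitrogen side of the amine borane, the H9-N9 bond breaks and H9 ends up on the imine nitrogen, where the H9-N1 bond forms. On the boron side, the B7-H7 bond breaks and H7 ends up on the imine carbon, where the H7-C4 bond forms. In the same step, C4-N1 drops to a single bond. New in `C[NH:1][CH2:4]c1ccc(C)cc1` are the former H9 on N1 and the second hydrogen on C4, which is now a methylene carbon between the ring and N1. In `[BH2:7][NH2:9]`, B7 and N9 each bear two hydrogens, and neither atom has a formal charge. Counted from the separated molecules; in this class two molecules meet at the saddle point; all at B3LYP-D3(BJ)/def2-SVP in the gas phase, the geometries and harmonic frequencies too. Zero-point energy is what a molecule's vibrations keep at absolute zero; a barrier takes in its change from starting point to saddle point. In electronic energy 7.0 kcal/mol, with zero-point energy 5.1 kcal/mol: this reaction's correction comes to -1.9 kcal/mol. 49 reactions counted for the class: a median correction of -1.3 kcal/mol, four in five between -1.9 kcal/mol and -0.8 kcal/mol. A margin of 0.6 kcal/mol around the electronic barrier less 1.3 kcal/mol took in at least four in five of these reactions: keep it for a further reaction. For this reaction the median correction gives 5.7 kcal/mol, the computed barrier 5.1 kcal/mol: a gap of 0.6 kcal/mol, inside the margin. With the geometries unchanged, a better level, ωB97M-V/def2-TZVP, gives this step an electronic barrier of 14.0 kcal/mol.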